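`C[Si:3](C)(C)[N:9]1CC[C@@H](C(=O)C(F)(F)F)[C:1]1=[O:2]`

The bonds to be made and broken at Si3 can be read from `C[Si:3](C)(C)[N:9]1CC[C@@H](C(=O)C(F)(F)F)[C:1]1=[O:2]>>C[Si:3](C)(C)[O:2][C:1]1=[N:9]CC[C@H]1C(=O)C(F)(F)F`. Si3-O2 forms. Si3-N9 breaks. On the left stands `C[Si](C)(C)N1CC[C@@H](C(=O)C(F)(F)F)C1=O`, a five-membered lactam whose ring nitrogen carries a trimethylsilyl group; on the right stands `C[Si](C)(C)OC1=NCC[C@H]1C(=O)C(F)(F)F`, a cyclic silyl imidate with the same group on oxygen. The step drawn here, read from left to right, is a 1,3-shift of a silyl group from nitrogen to oxygen.

Read the reactant atom by atom. Si3 carries three methyl groups and, as its fourth substituent, N9. N9 is a ring atom, bonded to Si3, to a methylene carbon of the ring and to C1. C1 is the carbonyl carbon of the lactam: it bears O2 by a double bond, N9 by a single bond and, as its third neighbour, a ring carbon. That ring carbon holds one hydrogen and a trifluoroacetyl group, which is a ketone carbonyl with a trifluoromethyl group on it. The same ring carbon is also joined to a chain of two methylene carbons that runs back to N9. Five atoms thus make up the ring.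

Both N9 and O2 are bonded to C1, and Si3 passes from the one to the other, keeping its three methyl groups. Two further bonds change their order in the same step. N9-C1 rises to a double bond. C1-O2 drops to a single bond. In the product, N9 is bonded to C1 and to the ring methylene carbon, and it carries no silicon. O2 is bonded to C1 and to Si3. C1 keeps three neighbours: N9, O2 and the ring carbon. That ring carbon, with its hydrogen and its trifluoroacetyl group, now stands next to the new double bond to nitrogen. The ketone carbonyl and the trifluoromethyl group sit on the same ring carbon on both sides of the arrow, and the five-membered ring stays closed from reactant to product.

Energies are electronic, at B3LYP-D3(BJ)/def2-SVP in the gas phase, counted from the minimum at the reactant end of the path; how far a bond has come means the share made of its change in Wiberg bond order between the path's two ends. 29.2 kcal/mol up to the saddle point, +6.3 kcal/mol from end to end of the path. At the saddle point Si3-O2 measures 2.04 Å (bond order 0.37) and Si3-N9 measures 2.12 Å (bond order 0.41). At the saddle point the two forming and breaking bonds have come 50% of their way on the mean; its class, 46 steps computed alike, has a median of 51%, with eight of ten from 48% to 55%: this step lies inside that span. Cut in two at their median reaction energy, +9.2 kcal/mol, these steps part so: the less uphill half has its saddle points at a median of 49%, the other half at 53%: in this class the bonds have come less far at the saddle points of the less uphill steps; this step is of the less uphill half. Three classes, computed alike and ordered by their median reaction energies, each with that median and, behind it, the median of how far the bonds have come at its saddle points: a Diels-Alder reaction with an alkyne as the dienophile, 78 steps: -54.9 kcal/mol, 29%; a transfer of two hydrogens from an amine borane to an imine, 36 steps: -19.1 kcal/mol, 38%; this step's class, 46 steps: +9.2 kcal/mol, 51%. A next step of this step's class has 4 points to allow for around the class's median: eight of ten or more of its steps keep within that; less far the less uphill that next step is.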